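Two bonds form between the partners of `FC(F)(F)[C:6]([CH:2]=[CH2:8])=[O:1].C1C[CH:7]=[CH:4]O1>>FC(F)(F)[C:6]1=[CH:2][CH2:8][C@@H:4]2OCC[C@@H:7]2[O:1]1`: C8-C4 and O1-C7. One partner is a vinyl ketone that bears a trifluoromethyl group on its carbonyl carbon; the other is a five-membered cyclic enol ether. The product is a six-membered ring with one oxygen atom, joined along one edge to the saturated five-membered ether ring. In the calculation, where the path begins, the two partners lie side by side in one complex.

In e, and in the order reactant end of the path, transition state, product end, the labelled atoms bear these IAO charges, at B3LYP-D3(BJ)/def2-SVP: C8 -0.18, -0.21, -0.25; C2 -0.21, -0.22, -0.20; C6 0.31, 0.22, 0.13; O1 -0.37, -0.43, -0.34; C4 0.05, 0.05, 0.09; C7 -0.23, -0.06, 0.08. C7 is the ring carbon of the enol ether's double bond that lies away from the ring oxygen, next to a methylene group, and in the product it is bonded to the former carbonyl oxygen O1; among the labelled atoms C7 has become more positive by 0.17 e on the way to the transition state, more than any other. By the transition state about half of the shift in charge on the labelled atoms has taken place.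

Once more in the order reactant end of the path, transition state, product end, the bonds that change have these Wiberg orders (IAO basis, at B3LYP-D3(BJ)/def2-SVP): C8-C4 0.00, 0.43, 0.99; O1-C7 0.00, 0.29, 0.92; C2-C6 1.06, 1.35, 1.78; C8-C2 1.85, 1.40, 1.03; C6-O1 1.83, 1.50, 1.06; C4-C7 1.83, 1.40, 0.97. C8-C4 joins the methylene end of the vinyl group to the enol ether carbon that carries the ring oxygen. The reacting atoms form a ring of six atoms at the endo transition state, and in the mode that belongs to the single imaginary frequency of 505i cm-1 at the transition state, C8-C4 has the largest share of the stretching of the two forming bonds: 71%. At C7 two of the changing bonds end, the new bond to O1 and the former double bond to C4. The Wiberg orders of an atom's own changing bonds, summed at the reactant end of the path, then at the transition state, then at the product end: C7 (O1-C7 and C4-C7): 1.83, 1.69, 1.89, with its lowest value at the transition state. For the approach of the vinyl ketone and the enol ether the computed energy shows a barrier of 21.1 kcal/mol in electronic energy above the separated molecules at ωB97M-V/def2-TZVP//B3LYP-D3(BJ)/def2-SVP in the gas phase.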